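`FC(F)(F)[C:3]#[N+:8][O-:6].N#CC/[N:4]=[CH:5]/c1ccccc1>>N#CC[N:4]1[C:3](C(F)(F)F)=[N:8][O:6][C@@H:5]1c1ccccc1`

`FC(F)(F)[C:3]#[N+:8][O-:6].FC(F)(F)/[N:4]=[CH:5]/c1ccccc1>>FC(F)(F)[C:3]1=[N:8][O:6][C@H:5](c2ccccc2)[N:4]1C(F)(F)F`

The two reactions drawn here belong to one class: read from left to right, each is a 1,3-dipolar cycloaddition of a nitrile oxide to an imine.

The cyanomethyl member and the trifluoromethyl member start from the same nitrile oxide: a chain of C3, N8 and O6, with a trifluoromethyl group on C3, a triple bond from C3 to N8, a formal plus charge on N8 and a formal minus charge on O6. The other molecule in each reaction is an imine with a double bond between N4 and C5, and C5 carries one hydrogen and a phenyl ring. The same atoms react in both cases. Two bonds form, C3-N4 and O6-C5, and no bond breaks outright as drawn. N4-C5 drops to a single bond, and the link between C3 and N8, drawn triple in the nitrile oxide, is drawn double in the product. The one change between the two reactions is the group on N4. In the cyanomethyl member, N4 carries a methylene carbon that bears a cyano group. In the trifluoromethyl member, N4 carries a carbon with three fluorines. Either way, the group sits directly on a reacting atom, N4, which is one end of the new C3-N4 bond. Each product is a five-membered ring of N4, C3, N8, O6 and C5, with the trifluoromethyl group on C3, the phenyl ring and hydrogen on C5, and the varied group on N4.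

Either member's barrier starts from the separated molecules; no lower barrier is named where the two lie within 1.0 kcal/mol; electronic energy and the level B3LYP-D3(BJ)/def2-SVP apply to every barrier here; the energies in both media rest on the geometries optimised in the gas phase.

In the gas phase the barrier is 4.3 kcal/mol for the cyanomethyl member and 6.3 kcal/mol for the trifluoromethyl member; the cyanomethyl member's is the lower by 2.0 kcal/mol.

In a conductor-like polarizable continuum model of toluene the calculation gives 4.6 kcal/mol for the cyanomethyl member and 7.3 kcal/mol for the trifluoromethyl member: the cyanomethyl member has the lower barrier, by 2.7 kcal/mol.

The barriers move by +0.3 kcal/mol for the cyanomethyl member and by +1.0 kcal/mol for the trifluoromethyl member between the gas phase and the conductor-like model of toluene; with its sign, as the trifluoromethyl member's barrier less the cyanomethyl member's, the gap reads +2.0 kcal/mol and then +2.7 kcal/mol: a move of 0.7 kcal/mol.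

Over 69 counted pairs, made of 60 reactions of this class, by size, the median move is 1.3 kcal/mol for a barrier and 0.2 kcal/mol for a gap, and eight gaps of ten move by 0.9 kcal/mol or less; among the 58 pairs with a called gap in the gas phase the order is the same in the conductor-like model of toluene for 54, the other way round for none and too close to call for 4; the count takes in this pair too.

As for a further pair of this class, carry the gap over from the gas phase to the conductor-like model of toluene unchanged and allow 0.9 kcal/mol, which covers eight cases of ten; the barriers themselves move at least twice as far: 1.3 kcal/mol in the median against 0.2 kcal/mol; how true the continuum model is lies outside these numbers.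

The gap of this pair moves by 0.7 kcal/mol, which lies within the 0.9 kcal/mol that covers eight cases of ten; the cyanomethyl member has the lower barrier in the gas phase and in the conductor-like model of toluene alike: the order holds.

How often such an estimate holds was counted on some computed cases of the class; for further cases it may hold less often.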